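Which groups sit on or next to the reacting atoms in `COC(=O)[c:2]1c(=O)o[cH:7][cH:4][cH:8]1.C[C:3](CO)=[CH2:5]>>COC(=O)[C@:2]12C(=O)O[C@H:7]([CH:4]=[CH:8]1)[CH2:5][C@:3]2(C)CO`? On the left stand two molecules, the pyrone `COC(=O)[c:2]1[cH:8][cH:4][cH:7]oc1=O` and the alkene `[CH2:5]=[C:3](C)CO`. In the pyrone, C2 carries the ester group and is bonded to the ring carbonyl carbon and to C8. C7, at the other end of the stretch C2, C8, C4, C7, carries one hydrogen and is bonded to the ring oxygen. C8 and C4, between these two, carry one hydrogen each. In the alkene, C3 carries a methyl group and a hydroxymethyl group, and C5 is a methylene end. The step drawn here, read from left to right, is a Diels-Alder reaction of a 2-pyrone with an alkene.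

Which bonds are new? Two bonds form, C2-C3 and C7-C5. The alkene carbon with the methyl and hydroxymethyl groups, C3, joins the ester-bearing C2. The methylene end, C5, joins C7, the carbon on the ring oxygen.

What becomes of the bonds already drawn? In the alkene, C3-C5 drops to a single bond. In the pyrone, C2-C8 drops to a single bond, C4-C7 drops to a single bond, and C8-C4 rises to a double bond. No bond breaks: every link drawn in the two reactants is still present in the product.

What shape does the product have? It is `COC(=O)[C@:2]12[CH:8]=[CH:4][C@H:7]([CH2:5][C@:3]1(C)CO)OC2=O`, and C2 and C7 are its bridgeheads. Three bridges of two atoms each link them: C3 and C5, C8 and C4, and the carbonyl carbon with the ring oxygen. Any two of these bridges make a six-membered ring.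

What does each reacting atom bear in the product? C2 has four carbon neighbours: the ester carbon, the ring carbonyl carbon, C8 and C3. C3 also has four: its methyl carbon, its hydroxymethyl carbon, C5 and C2. These two neighbouring atoms carry no hydrogen. C7 keeps its hydrogen and its ring oxygen, and is bonded to C4 and C5. C5 is now a methylene group between C3 and C7. The drawing of the product marks C2, C3 and C7 as stereocentres.

At B3LYP-D3(BJ)/def2-SVP in the gas phase: electronic energies, counted from the complex of the two partners; a bond's progress is the share made of its change in Wiberg bond order between the path's two ends. 22.2 kcal/mol up to the saddle point, -12.4 kcal/mol from end to end of the path. The saddle point in numbers: C2-C3 2.58 Å (bond order 0.22) and C7-C5 2.00 Å (bond order 0.50). There the two forming bonds have come 38% of their way on the mean; in its class, 181 steps computed alike, the median is 40% and eight of ten lie between 37% and 43%: this step lies at the lower edge of that span, within a point of its end. Halved at the median of their reaction energies, -14.4 kcal/mol, these steps show a median of 40% at the saddle points of the more downhill half and of 41% in the other half: within a point of each other: in this class the two halves do not part; this step is of the less downhill half. Three classes computed alike, in the order of their median reaction energies, each with that median and with the median of how far the bonds have come at its saddle points: 231 steps of the kind a diimide reduction of an alkene: -71.4 kcal/mol, 21%; this step's own class, 181 steps: -14.4 kcal/mol, 40%; 92 steps of the kind an uncatalysed transfer of two hydrogens from an alcohol to an imine: +4.0 kcal/mol, 51%. On a next step of this step's class allow for 3 points to either side of the class's median: eight of ten or more of its steps lie within that. With the geometries unchanged, a better level, ωB97M-V/def2-TZVP, gives this step a reaction energy of -20.2 kcal/mol. At ωB97M-V/def2-TZVP the median reaction energy for this step's class would be about -21 kcal/mol in place of -14.4 kcal/mol.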